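Read the labels in `[CH:5]#[N+:2][CH2-:8].CCOC(=O)/[CH:6]=[CH:4]/C>>CCOC(=O)[C@H:6]1[CH2:8][N:2]=[CH:5][C@@H:4]1C`: two bonds have to be made, C5-C4 and C8-C6, while C4-C6 drops to a single bond. The step drawn here, read from left to right, is a 1,3-dipolar cycloaddition of a nitrile ylide to an alkene.

The ylide, `[CH:5]#[N+:2][CH2-:8]`, is a chain of three heavy atoms with N2 in the middle. C5 carries one hydrogen and is drawn with a triple bond to N2. N2 bears the formal positive charge and is joined by a single bond to C8, a methylene end that bears the formal negative charge, and the molecule as a whole is neutral. The alkene, `CCOC(=O)/[CH:6]=[CH:4]/C`, is an ethyl ester with its double bond between C4 and C6. C6 stands next to the ester carbonyl and carries one hydrogen; C4 carries one hydrogen and the methyl group. The ester group and the methyl group are drawn on opposite sides of the double bond. The ethyl group is joined through oxygen to the carbonyl carbon and takes no part in the bond changes.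

C5-C4 forms between the hydrogen-bearing end of the ylide and the methyl-bearing carbon of the alkene, and C8-C6 forms between the methylene end and the carbon next to the ester. The product, `CCOC(=O)[C@H:6]1[CH2:8][N:2]=[CH:5][C@@H:4]1C`, holds a new five-membered ring of four carbons and one nitrogen, with a carbon-nitrogen double bond in it and the formal charges gone. C8 is now a ring methylene, and C6 and C4 are both drawn as stereocentres.

The geometries come from B3LYP-D3(BJ)/def2-SVP; the barriers, electronic energies in the gas phase, count from the complex of the two partners. Counted from the separated molecules this step's barrier at B3LYP-D3(BJ)/def2-SVP is 0.3 kcal/mol: the two first bind to a complex 6.6 kcal/mol below them, and it is from that complex that the climb to the saddle point starts; so the barriers here count from it. One caution: in a basis of this size each partner borrows the other's basis functions once the two are close, which lowers the complex and the transition state by a few kcal/mol against the separated molecules (basis-set superposition). This step's barrier reads 6.9 kcal/mol at B3LYP-D3(BJ)/def2-SVP and 7.7 kcal/mol at ωB97M-V/def2-TZVP, a move by +0.8 kcal/mol. For that change the class's median is +1.3 kcal/mol over 193 steps computed alike; eight of ten lie between +0.5 kcal/mol and +1.9 kcal/mol; this step lies inside that span. A next step of this class computed alike: its barrier at B3LYP-D3(BJ)/def2-SVP plus the class's median, give or take 0.8 kcal/mol, is what to expect at ωB97M-V/def2-TZVP: it held in eight of ten or more of these steps. On this step itself 6.9 kcal/mol with the median added gives 8.2 kcal/mol, 0.5 kcal/mol from the 7.7 kcal/mol at ωB97M-V/def2-TZVP: within that allowance; with nothing added the two barriers lie 0.8 kcal/mol apart; this step is one of the 193 steps counted.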